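The forecaster's first thought on seeing the structures went to the bridge between the two ring-junction carbons. The step runs `O=[C:3]1[O:9][C@@H:7]2[CH:4]=[CH:6][C@@:10]1(F)[C:8](C(F)F)=[CH:1]2>>O=[C:3]=[O:9].FC(F)[c:8]1[c:10](F)[cH:6][cH:4][cH:7][cH:1]1`. The step drawn here, read from left to right, is a retro-Diels-Alder loss of carbon dioxide from the bicyclic adduct of a 2-pyrone and an alkyne.

On the left stands a single bicyclic molecule with two bridgehead carbons, C7 and C10. C7 carries a hydrogen and C10 carries a fluorine. Three bridges of two atoms each run between them. The lactone bridge consists of O9, bound to C7, and C3, bound to C10 and bearing the carbonyl oxygen. The second bridge is the C6-C4 double bond, with C4 on C7 and C6 on C10. The third is the C8-C1 double bond, with C1 on C7 and C8 on C10, and C8 carries the difluoromethyl group. On the right stand carbon dioxide, made from C3, O9 and the carbonyl oxygen, and a six-membered ring of C1, C4, C6, C7, C8 and C10, in which the fluorine and the difluoromethyl group sit on neighbouring carbons. Two bonds break, C10-C3 and C7-O9, and both belong to the lactone bridge.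

The forecaster pictured both bridge bonds going in one concerted motion. It argued that the step should run strongly downhill, with the new ring and a very stable small molecule as the gain. It reasoned that the transition state should therefore come early along the path. The forecaster expected much of the ring's stabilization to be gained before the bonds were fully broken. Both bonds should then be stretched only moderately at the saddle point. The barrier should stay well below the strength of either bond alone because the new ring would develop as the bonds went.

How far has the carbon-carbon bond of the bridge stretched at the saddle point? The optimised structures have C10-C3 measuring 1.56 Å at the reactant end of the path and C10-C3 measuring 1.78 Å at the transition state. The forecast of 2.15 Å for C10-C3 came out 0.37 Å too long. The carbon-oxygen bond of the bridge comes next, with C7-O9 measuring 1.47 Å at the reactant end of the path and C7-O9 measuring 1.89 Å at the transition state. The forecast of 2.05 Å for C7-O9 came out 0.16 Å too long.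

Lengths describe only part of the electronic change, and bond orders describe another part. By bond order is meant the Wiberg bond order in the IAO basis, by charge the IAO charge, at B3LYP-D3(BJ)/def2-SVP. The bond order of C7-O9 at the transition state, 0.47, is smaller than that of C10-C3, 0.60. What do the bonds of the emerging ring look like at that point? The two drawn double bonds stand at C6-C4 with a bond order of 1.71 at the transition state and C8-C1 with a bond order of 1.68. The ring bonds at C10 appear as C10-C6 with a bond order of 1.09 and C10-C8 with a bond order of 1.06, and those at C7 as C4-C7 with a bond order of 1.16 and C7-C1 with a bond order of 1.15. Inside the departing fragment the calculation has O9-C3 with a bond order of 1.40.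

The charges on the four atoms that carry the breaking bonds can be read in pairs. For the bridge oxygen the calculation assigns O9 with a charge of -0.33 e at the reactant end of the path and O9 with a charge of -0.38 e at the transition state. The carbonyl carbon shows C3 with a charge of 0.50 e at the reactant end of the path and C3 with a charge of 0.51 e at the transition state. At the bridgeheads there are C10 with a charge of 0.24 e at the reactant end of the path and C10 with a charge of 0.24 e at the transition state, then C7 with a charge of 0.07 e at the reactant end of the path and C7 with a charge of 0.06 e at the transition state.

How far has each breaking bond come? C10-C3 has made 31% of its change in bond order, and C7-O9 has made 47% of its change in bond order. At the transition state, C10-C3 is less advanced than C7-O9, and the calculation assigns the step a synchronicity of 0.79 at the transition state. The path has a single stage. The two breaking bonds have made 39% of their change in bond order on average at the transition state. The blind forecast that the transition state would be early holds: this is an early transition state.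

What remains is the energy of the step. Barriers are counted from the minimum at the reactant end of the path; unless something else is named they are given in electronic energy, in the gas phase, at B3LYP-D3(BJ)/def2-TZVP//B3LYP-D3(BJ)/def2-SVP. Over the whole step the calculation arrives at a reaction energy in electronic energy between the minima at the two ends of the path at B3LYP-D3(BJ)/def2-TZVP//B3LYP-D3(BJ)/def2-SVP in the gas phase that comes to -60.9 kcal/mol. Two further media then enter the calculation, each through a continuum treatment. Going from the gas phase to the SMD (solvation model based on density) continuum model of toluene at B3LYP-D3(BJ)/def2-SVP, in electronic energy, moves the barrier, counted from the minimum at the reactant end of the path, by 0.3 kcal/mol, which counts as about the same. Going from the gas phase to the SMD (solvation model based on density) continuum model of acetonitrile at B3LYP-D3(BJ)/def2-SVP, in electronic energy, moves the barrier, counted from the minimum at the reactant end of the path, by 0.6 kcal/mol, which counts as about the same. How high is the climb to the saddle point? Keeping the structures of the saddle point and of the minima on both sides as B3LYP-D3(BJ)/def2-SVP gave them, the barrier in electronic energy above the minimum at the reactant end of the path in the gas phase is 13.6 kcal/mol at B3LYP-D3(BJ)/def2-SVP, 13.3 kcal/mol at B3LYP/6-31G(d), 18.7 kcal/mol at M06-2X/def2-TZVP, 18.7 kcal/mol at ωB97X-D/def2-SVP and 12.1 kcal/mol at B3LYP-D3(BJ)/def2-TZVP. The blind forecast of 25.0 kcal/mol for the barrier in electronic energy above the minimum at the reactant end of the path at B3LYP-D3(BJ)/def2-TZVP//B3LYP-D3(BJ)/def2-SVP in the gas phase came out 12.9 kcal/mol too high. With the geometries unchanged, a better level, ωB97M-V/def2-TZVP, gives this step a barrier of 18.5 kcal/mol and a reaction energy of -51.7 kcal/mol.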